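In the reaction `C[C:3]#[N+:4][N-:7]/[CH:6]=[N:8]/c1ccccc1Cl>>C[c:3]1[n:4][n:7][cH:6][n:8]1-c1ccccc1Cl`, a methyl group stands on C3, one hydrogen on C6, and on N8 a phenyl ring that carries a chlorine atom ortho to the bond to N8. As drawn, from left to right, this step is a ring closure of an N-imidoyl nitrile imine to a 4H-1,2,4-triazole. The reactant is an open chain of five atoms, C3, N4, N7, C6 and N8, with its two ends at C3 and N8. C3 is triply bonded to N4, which bears a formal positive charge; N7 bears a formal negative charge and is singly bonded to both N4 and C6; and C6 is doubly bonded to N8. One bond forms between the two ends of the chain: C3-N8 is the new bond. C3-N4 goes from a triple to a double bond as drawn. N7-C6 rises to a double bond, and C6-N8 drops to a single bond. The formal charges on N4 and N7 are gone from the drawing of the product. New in the product is a five-membered ring, in which C3, bearing the methyl group, has a double bond to N4 and a single bond to N8, and N8, bearing the aryl group, has three single bonds. One level throughout, B3LYP-D3(BJ)/def2-SVP, geometries and harmonic frequencies included; 298.15 K, an ideal gas at 1 atm; in this class one molecule passes through the saddle point; each barrier is taken from the reactant at its lowest located minimum. Three terms lead from the electronic barrier to the free energy of activation: zero-point energy, thermal enthalpy, and minus the temperature times the entropy, each as a change. For this step the calculation gives 3.6 kcal/mol in electronic energy and 4.8 kcal/mol in free energy: its correction is +1.2 kcal/mol. A median correction of +0.6 kcal/mol comes from 65 counted steps of the class; the range 0.0 kcal/mol to +1.2 kcal/mol covers four of five; the step told here lies at the upper end of that range. With 0.6 kcal/mol added, the electronic barrier met the barrier in free energy within 0.6 kcal/mol in at least four of five counted steps; the same serves for a further step of the class. For this step the sum is 4.2 kcal/mol, the computed barrier 4.8 kcal/mol: a gap of 0.6 kcal/mol, inside the margin.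

How often such an estimate holds was counted on some computed cases of the class; for further cases it may hold less often.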